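`CC[N+:3](=[CH2:4])[O-:8].CC(C)/[CH:7]=[CH:5]\C`

Five atoms make up the ring in which the bonds change, N3, C4, C5, C7 and O8, in `CC[N+:3](=[CH2:4])[O-:8].CC(C)/[CH:7]=[CH:5]\C>>CC[N:3]1[CH2:4][C@@H:5](C)[C@@H:7](C(C)C)[O:8]1`. As drawn, from left to right, this step is a 1,3-dipolar cycloaddition of a nitrone to an alkene.

C4 is the methylene end of the nitrone and O8 is its oxygen. On the alkene, C5 carries the methyl group and C7 carries the isopropyl group. Two bonds form, C4-C5 and O8-C7. C4-N3 drops to a single bond, and C5-C7 drops to a single bond.

How high is the saddle point between these two ends? One saddle point can carry several correct numbers, so the question needs a kind of energy and a zero. The starting convention is this: unless something else is named, barriers are counted from the separated molecules and given in electronic energy, in the gas phase, at ωB97M-V/def2-TZVP//B3LYP-D3(BJ)/def2-SVP. On that convention, the calculation arrives at a 12.5 kcal/mol barrier in electronic energy above the separated molecules at ωB97M-V/def2-TZVP//B3LYP-D3(BJ)/def2-SVP in the gas phase.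

What happens to this number as the energy is refined, one term at a time? The vibrational correction at absolute zero brings a 14.1 kcal/mol barrier in electronic energy with zero-point energy above the separated molecules at ωB97M-V/def2-TZVP//B3LYP-D3(BJ)/def2-SVP in the gas phase. Thermal terms then bring a 13.3 kcal/mol barrier in enthalpy above the separated molecules at ωB97M-V/def2-TZVP//B3LYP-D3(BJ)/def2-SVP in the gas phase.

The free energy of activation is the free-energy difference between the saddle point and its starting state, the quantity that enters the rate constant of transition state theory. For this step, the computed value is a 27.6 kcal/mol barrier in free energy (harmonic, 1 atm) above the separated molecules at ωB97M-V/def2-TZVP//B3LYP-D3(BJ)/def2-SVP in the gas phase. A separate treatment of the soft vibrations yields a 27.9 kcal/mol barrier in free energy (low modes after Grimme, 1 atm) above the separated molecules at ωB97M-V/def2-TZVP//B3LYP-D3(BJ)/def2-SVP in the gas phase.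

Does the choice of standard state matter as well? The harmonic treatment comes to a 25.7 kcal/mol barrier in free energy (harmonic, 1 M) above the separated molecules at ωB97M-V/def2-TZVP//B3LYP-D3(BJ)/def2-SVP in the gas phase. The treatment of the soft vibrations comes to a 26.0 kcal/mol barrier in free energy (low modes after Grimme, 1 M) above the separated molecules at ωB97M-V/def2-TZVP//B3LYP-D3(BJ)/def2-SVP in the gas phase.

From where is the climb counted? Two partners offer two zeros, the separated molecules and the complex that they form. Starting at the complex, the climb comes out as an 18.1 kcal/mol barrier in electronic energy above the complex of the two partners at ωB97M-V/def2-TZVP//B3LYP-D3(BJ)/def2-SVP in the gas phase. The same starting point carries a 21.6 kcal/mol barrier in free energy (harmonic, 1 atm) above the complex of the two partners at ωB97M-V/def2-TZVP//B3LYP-D3(BJ)/def2-SVP in the gas phase. How far apart do the two zeros lie? Counted from the complex of the two partners the barrier in electronic energy at B3LYP-D3(BJ)/def2-SVP in the gas phase is 8.0 kcal/mol higher than counted from the separated molecules. One caution: in a basis of this size each partner borrows the other's basis functions once the two are close, which lowers the complex and the transition state by a few kcal/mol against the separated molecules (basis-set superposition).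

Where does the step lead? The ring closure has a reaction energy of -23.7 kcal/mol in electronic energy between the minima at the two ends of the path at B3LYP-D3(BJ)/def2-SVP in the gas phase. The same closure has a reaction energy of -30.0 kcal/mol in electronic energy between the minima at the two ends of the path at ωB97M-V/def2-TZVP//B3LYP-D3(BJ)/def2-SVP in the gas phase.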